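The case concerns two small molecules, `C[CH:8]=[N+:7]=[N-:3]` and `COC(OC)[C:6]#[CH:4]`, and it begins with what stands on their reacting atoms. In the first, C8 bears a methyl group and one hydrogen and is double-bonded to the central nitrogen N7, which is joined in turn to the terminal nitrogen N3. In the second, C6 bears the dimethoxymethyl group, whose central carbon holds two methoxy oxygens, and C4 at the other end of the triple bond bears a hydrogen. Each molecule offers two unlike ends to its partner, and these ends can be paired in two ways.

The path named substituted carbon at carbon is `C[CH:8]=[N+:7]=[N-:3].COC(OC)[C:6]#[CH:4]>>COC(OC)[C:6]1=[CH:4][N:3]=[N:7][C@H:8]1C`. Here C8-C6 forms and N3-C4 forms, and the ring of `COC(OC)[C:6]1=[CH:4][N:3]=[N:7][C@H:8]1C` runs from C6 through C4, N3, N7 and C8 back to C6. The path named substituted carbon at nitrogen is `C[CH:8]=[N+:7]=[N-:3].COC(OC)[C:6]#[CH:4]>>COC(OC)[C:6]1=[CH:4][C@@H:8](C)[N:7]=[N:3]1`. Here C8-C4 forms and N3-C6 forms, and the ring of `COC(OC)[C:6]1=[CH:4][C@@H:8](C)[N:7]=[N:3]1` runs from C6 through C4, C8, N7 and N3 back to C6. Each path makes two new bonds and a ring of five atoms, and in each C8-N7 drops to a single bond and C4-C6 drops from a triple to a double bond. The methyl-bearing C8 and the dimethoxymethyl-bearing C6 are neighbours in the ring of the one product; in the other, C4 lies between them.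

From these structures one would expect the filled orbital of the diazo molecule to feed the empty orbital of the alkyne. The forecaster reasoned that C8 would act as the nucleophilic end and that N3 would be the poorer nucleophile. It reasoned that the oxygen-bearing carbon on C6 would polarize the triple bond and that the empty orbital would sit more heavily on C4. That match would pair C8 with C4 and N3 with C6. The forecaster argued that the methyl group on C8 and the dimethoxymethyl group on C6 would sit poorly side by side on the path joining those two carbons. The forecaster expected that the substituted carbon at nitrogen path would have the lower barrier. The forecaster judged that the gap between the two paths would be clear but moderate.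

For the energies, the level is ωB97M-V/def2-TZVP//B3LYP-D3(BJ)/def2-SVP in the gas phase, the energies are given in electronic energy and a barrier is counted from the separated molecules, unless something else is named. The blind forecast that the substituted carbon at nitrogen path would have the lower barrier does not hold: the barrier in electronic energy above the separated molecules at ωB97M-V/def2-TZVP//B3LYP-D3(BJ)/def2-SVP in the gas phase on the substituted carbon at nitrogen path, 12.5 kcal/mol, is higher than that on the substituted carbon at carbon path, 11.1 kcal/mol. The blind forecast of 2.5 kcal/mol for the gap by which the substituted carbon at nitrogen path would lie below the other, both barriers taken in electronic energy above the separated molecules at ωB97M-V/def2-TZVP//B3LYP-D3(BJ)/def2-SVP in the gas phase, came out 3.9 kcal/mol too large.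

The substituted carbon at carbon path is favoured over the substituted carbon at nitrogen path, of the paths computed. In the calculation, the barrier in electronic energy above the separated molecules at ωB97M-V/def2-TZVP//B3LYP-D3(BJ)/def2-SVP in the gas phase of the substituted carbon at nitrogen path lies 1.4 kcal/mol above that of the substituted carbon at carbon path.

How far have the bonds come at these two saddle points? Each transition state has its reacting atoms in a ring of five atoms. The bond orders are of Wiberg's kind, in the IAO basis and the charges are IAO charges, at B3LYP-D3(BJ)/def2-SVP. Along the path that joins C8 to C6, C8-C6 stands at 28% of its change in bond order at the transition state of the substituted carbon at carbon path, and N3-C4 stands at 21% of its change in bond order. Along the path that joins C8 to C4, C8-C4 stands at 29% of its change in bond order at the transition state of the substituted carbon at nitrogen path, and N3-C6 stands at 20% of its change in bond order. The transition state is early in both paths.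

What of the charges at these structures? The two paths are about the same in the charge on C8 and the charge on N3, all at the transition state. The two carbons of the former triple bond remain to be read. Where C8 approaches C6, the optimised structure has C6 with a charge of -0.10 e at the transition state of the substituted carbon at carbon path and C4 with a charge of -0.24 e. Where C8 approaches C4, the saddle point has C4 with a charge of -0.23 e at the transition state of the substituted carbon at nitrogen path and C6 with a charge of -0.08 e.

Beyond the saddle points stand the closed rings, and for them the reaction energy in electronic energy between the separate, relaxed molecules of the two sides at ωB97M-V/def2-TZVP//B3LYP-D3(BJ)/def2-SVP in the gas phase on the substituted carbon at nitrogen path, -60.5 kcal/mol, is higher than that on the substituted carbon at carbon path, -61.8 kcal/mol. One comparison remains, on the method used for the geometries: the barrier in electronic energy above the separated molecules at B3LYP-D3(BJ)/def2-SVP in the gas phase on the substituted carbon at nitrogen path, 9.4 kcal/mol, is higher than that on the substituted carbon at carbon path, 7.4 kcal/mol.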